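Bonds to make and break in `C[C@H]1[N:9]([CH3:4])[C:2]1(C)[CH3:1]>>C[C@H]1[N+:9]([CH2-:4])=[C:2]1C.[CH4:1]`: C1-H4 has to form, C4-H4 and C2-C1 have to break. What is called its class here: steps of two public data sets, computed anew, whose bonds form, break and change in order between the same elements and in the same pattern as this one's.

The reactant, `C[C@H]1[N:9]([CH3:4])[C:2]1(C)[CH3:1]`, is a tetramethylaziridine: a three-membered ring of N9, C2 and one unlabelled carbon. N9 bears a methyl group. That methyl carbon is C4, and H4 is one of its three hydrogens. C2 is the quaternary ring carbon, with two methyl groups on it. One of them is C1; the other is unlabelled and stays on C2. The unlabelled ring carbon carries one hydrogen and one methyl group, is the stereocentre of the molecule, and is bonded to N9 and C2 on both sides of the arrow.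

Note to self: there is no partner here. One molecule goes in and two come out. H4 is taken off C4 and ends up on C1, and C1 is cut off C2. C1 with its three original hydrogens and H4 is the methane, `[CH4:1]`. The reacting atoms at the saddle point form a ring of five atoms: C1, C2, N9, C4 and H4.

The other product, `[CH2-:4][N+:9]1=[C:2](C)[C@H]1C`, keeps the three-membered ring, and N9-C2 rises to a double bond inside it. N9 now bears a formal plus charge, and C4 is a methylene end with a formal minus charge; the reactant has neither charge. C2 is left with one methyl group. N9-C4 is drawn as a single bond on both sides.

Gas phase, electronic energies, barriers from the minimum at the reactant end of the path; the geometries come from B3LYP-D3(BJ)/def2-SVP. 90.8 kcal/mol at B3LYP/def2-SVP, 90.9 kcal/mol at B3LYP-D3(BJ)/def2-SVP: this step's barrier moves by +0.1 kcal/mol between the two. Eight of ten of the 48 steps of its class computed alike show a move between -0.7 kcal/mol and +0.2 kcal/mol, with a median of -0.2 kcal/mol: this step lies inside that span. The class's median move, -0.2 kcal/mol, is small: what counts on a next step of this class computed alike is the allowance: the barrier at B3LYP/def2-SVP with the median added came within 0.5 kcal/mol of the barrier at B3LYP-D3(BJ)/def2-SVP in eight of ten or more of these steps. For this step the sum is 90.6 kcal/mol and the barrier at B3LYP-D3(BJ)/def2-SVP 90.9 kcal/mol: 0.3 kcal/mol apart, within the allowance; taken as it is, the barrier at B3LYP/def2-SVP misses that at B3LYP-D3(BJ)/def2-SVP by 0.1 kcal/mol; this step is itself among the 48 steps counted.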